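`C[N+:8](=[NH:3])[NH-:7].[CH2:1]=[CH2:4]`

We have two bonds to make, N3-C1 and N7-C4, and nothing drawn on the board breaks outright. N3-N8 drops to a single bond, and C1-C4 drops to a single bond. Let us write out the whole step: `C[N+:8](=[NH:3])[NH-:7].[CH2:1]=[CH2:4]>>C[N:8]1[NH:3][CH2:1][CH2:4][NH:7]1`.

On the left stands `C[N+:8](=[NH:3])[NH-:7]`, with the methyl group on N8, a formal positive charge on N8 and a formal negative charge on N7. N3 is the atom that meets C1 of `[CH2:1]=[CH2:4]`, and N7 is the atom that meets C4. On the right, `C[N:8]1[NH:3][CH2:1][CH2:4][NH:7]1` is a saturated ring of N3, N8, N7, C4 and C1, with the methyl group still on N8 and with no formal charges.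

The saddle point between these two sides was optimised at B3LYP-D3(BJ)/def2-SVP, and there the reacting atoms form a ring of five atoms. The minima on both sides come from that same level. Every other level we take up today is a single point on those geometries.

What do we want to know? How high does this saddle point stand, and how far does that number differ from level to level? And how far does the energy of the whole step differ? Barriers are counted from the separated molecules; unless something else is named they are given in electronic energy, in the gas phase, at B3LYP-D3(BJ)/def2-SVP.

We start with the shifts, taking first the level that keeps the basis set of the geometry's own level.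

In electronic energy in the gas phase, the change from B3LYP-D3(BJ)/def2-SVP to PBE0-D3(BJ)/def2-SVP//B3LYP-D3(BJ)/def2-SVP lowers the barrier, counted from the separated molecules, by 1.7 kcal/mol.

What happens when the basis set differs as well?

In electronic energy in the gas phase, the change from B3LYP-D3(BJ)/def2-SVP to M06-2X/6-31G(d)//B3LYP-D3(BJ)/def2-SVP moves the barrier, counted from the separated molecules, by 0.1 kcal/mol, which counts as about the same.

And the third single point?

In electronic energy in the gas phase, the change from B3LYP-D3(BJ)/def2-SVP to ωB97X-D/6-311+G(d,p)//B3LYP-D3(BJ)/def2-SVP raises the barrier, counted from the separated molecules, by 4.8 kcal/mol.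

Now for the barriers themselves, in that same order. For the geometry's own level, the calculation gives a 10.7 kcal/mol barrier in electronic energy above the separated molecules at B3LYP-D3(BJ)/def2-SVP in the gas phase. The first single point comes out as a 9.0 kcal/mol barrier in electronic energy above the separated molecules at PBE0-D3(BJ)/def2-SVP//B3LYP-D3(BJ)/def2-SVP in the gas phase. Next on the board we write a 10.6 kcal/mol barrier in electronic energy above the separated molecules at M06-2X/6-31G(d)//B3LYP-D3(BJ)/def2-SVP in the gas phase. The third single point yields a 15.6 kcal/mol barrier in electronic energy above the separated molecules at ωB97X-D/6-311+G(d,p)//B3LYP-D3(BJ)/def2-SVP in the gas phase.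

Now we turn to the two ends of the step, and we ask what separates the relaxed molecules on the left from the relaxed ring on the right. The optimised minima have a reaction energy of -33.0 kcal/mol in electronic energy between the separate, relaxed molecules of the two sides at B3LYP-D3(BJ)/def2-SVP in the gas phase. On the same geometries, our first single point brings a reaction energy of -41.2 kcal/mol in electronic energy between the separate, relaxed molecules of the two sides at PBE0-D3(BJ)/def2-SVP//B3LYP-D3(BJ)/def2-SVP in the gas phase. The second entry in the column is a reaction energy of -42.4 kcal/mol in electronic energy between the separate, relaxed molecules of the two sides at M06-2X/6-31G(d)//B3LYP-D3(BJ)/def2-SVP in the gas phase. The column closes with a reaction energy of -36.0 kcal/mol in electronic energy between the separate, relaxed molecules of the two sides at ωB97X-D/6-311+G(d,p)//B3LYP-D3(BJ)/def2-SVP in the gas phase.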